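How high is the barrier for this step, `CC(=O)[C:7]1=[CH:10][C@@:5]2(C)[CH:1]=[CH:6][C@@H:8]1[C:9](=O)[O:3]2>>CC(=O)[c:7]1[cH:8][cH:6][cH:1][c:5](C)[cH:10]1.O=[C:9]=[O:3]`, and what does its transition state look like?

On seeing the structures alone, the forecaster pictured a carbon dioxide unit held across a six-membered carbon ring. Let us trace that in the drawing, atom by atom, and take our time over it. The ring runs from C5 to C10, on to C7, C8, C6 and C1, and back to C5. Two of its bonds are drawn double, C7-C10 and C6-C1. An acetyl group stands on C7 and a methyl group on C5, while C8 carries one hydrogen. A bridge of C9 and O3 links C8 to C5, and C9 also carries a carbonyl oxygen. Two bonds break, C8-C9 and C5-O3. C9 and O3 then leave with that carbonyl oxygen as carbon dioxide. The six ring carbons end up in a benzene ring, with C10 between the carbon that bears the acetyl group and the carbon that bears the methyl group.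

The step drawn here, read from left to right, is a retro-Diels-Alder loss of carbon dioxide from the bicyclic adduct of a 2-pyrone and an alkyne.

Now for the reasoning that came from the structures. The forecaster reasoned that trading a bicyclic skeleton with two ester-type bonds for a benzene ring and a very stable small molecule would make the step strongly exothermic. It reasoned that the ring would begin to form as soon as the bridge bonds began to loosen, and that this would keep the barrier in check. Both bridge bonds should be stretched beyond their normal values at the transition state, and neither should come near full separation. The forecaster argued that C5 could stabilise positive character as C5-O3 lengthened. It thought C8-C9 would be harder to stretch as a carbon-carbon bond. The forecaster concluded that the transition state would be central.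

Now let us turn to the calculation, and to its terms. For the energies, what follows is electronic energy at PBE0-D3(BJ)/def2-TZVP on geometries from B3LYP-D3(BJ)/def2-SVP in the gas phase wherever nothing else is named, with each barrier counted from the reactant at its lowest located minimum. By bond order is meant the Wiberg bond order in the IAO basis, by charge the IAO charge, at B3LYP-D3(BJ)/def2-SVP.

You asked how high, so let us begin with the energy. Comparing the two sides of the step, the calculation arrives at a -41.9 kcal/mol reaction energy in electronic energy between the separate, relaxed molecules of the two sides at PBE0-D3(BJ)/def2-TZVP//B3LYP-D3(BJ)/def2-SVP in the gas phase. The climb from the reactant comes out as a barrier of 15.4 kcal/mol in electronic energy above the reactant at its lowest located minimum at PBE0-D3(BJ)/def2-TZVP//B3LYP-D3(BJ)/def2-SVP in the gas phase. The blind forecast of 27.0 kcal/mol for the barrier in electronic energy above the reactant at its lowest located minimum at PBE0-D3(BJ)/def2-TZVP//B3LYP-D3(BJ)/def2-SVP in the gas phase lies 11.6 kcal/mol over the calculated value.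

Next, take the bridge bonds one at a time. The carbon-carbon bridge bond shows a C8-C9 distance of 1.55 Å at the reactant end of the path, then a C8-C9 distance of 1.71 Å at the transition state. The forecast of 2.20 Å for C8-C9 is 0.49 Å longer than the calculated value. The carbon-oxygen bridge bond shows a C5-O3 distance of 1.48 Å at the reactant end of the path, then a C5-O3 distance of 1.94 Å at the transition state. The forecast of 2.15 Å for C5-O3 is 0.21 Å longer than the calculated value.

What does the saddle point look like beyond those distances? The two bridge bonds carry a bond order of 0.69 for C8-C9 and a bond order of 0.43 for C5-O3. The departing unit has a bond order of 1.39 for O3-C9. The ring bonds drawn double show a bond order of 1.66 for C7-C10 and a bond order of 1.73 for C6-C1. The ring bonds at C8 show a bond order of 1.06 for C8-C7 and a bond order of 1.09 for C8-C6. Those at C5 show a bond order of 1.13 for C1-C5 and a bond order of 1.13 for C5-C10.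

How far has each breaking bond come along its way? C8-C9 stands at 24% of its change in bond order, and C5-O3 stands at 50% of its change in bond order. The path has a single stage, and along the path C5-O3 changes before C8-C9. The two breaking bonds have made 37% of their change in bond order on average at the transition state. The blind forecast that the transition state would be central does not hold: this is an early transition state.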